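How far apart do the two barrier figures of this step lie, `[H]/[N:2]=[C:3](\C)CC.[H]/N=[C:7](/C)[NH2:1]>>[H]/N=[C:7](/C)[NH:2][C:3](C)(CC)[NH2:1]`, and what can I carry from it to a further step of its kind?

Start with what sits at the reacting atoms as drawn. One molecule is a ketimine: C3 carries a methyl group and an ethyl group and is doubly bonded to N2, which bears one hydrogen. The other is an amidine: C7 carries a methyl group, the amino nitrogen N1 with its two hydrogens, and a double bond to another nitrogen, which has no label and bears one hydrogen.

This step is classed by the bonds that change in it: two carbon-nitrogen bonds form, a carbon-nitrogen bond breaks and a carbon-nitrogen double bond becomes a single bond; the other members are steps that start from two molecules, taken from a public data set and computed anew, that share this pattern. In the steps of one class the same bonds change and the same ones share an atom; the members have at most 10 non-hydrogen atoms.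

Take the labelled atoms in turn. C3-N1 forms, which attaches the amino nitrogen of the amidine to the imine carbon. C7-N2 forms, which attaches the imine nitrogen to the amidine carbon. C7-N1 breaks, and C3-N2 drops to a single bond. At the saddle point the reacting atoms C3, N1, C7 and N2 stand in a ring of four atoms. In the product, `[H]/N=[C:7](/C)[NH:2][C:3](C)([NH2:1])CC`, C3 has four single bonds, to its methyl group, its ethyl group, N1 and N2. N2 now links C3 to C7 and bears one hydrogen, and C7 bears N2 in the place of N1.

In this class two molecules meet at the saddle point; level, geometries and harmonic frequencies: B3LYP-D3(BJ)/def2-SVP; ideal gases, 298.15 K, 1 atm each; barriers count from the separated molecules. Three terms lead from the electronic barrier to the free energy of activation: zero-point energy, thermal enthalpy, and minus the temperature times the entropy, each as a change. This step's barrier is 53.2 kcal/mol in electronic energy and 68.0 kcal/mol in free energy: a correction of +14.8 kcal/mol. By itself the entropy term is +14.7 kcal/mol: two molecules that moved freely are one unit at the saddle point, and that motion is now vibration. Among 102 steps of this class the correction runs from +12.0 kcal/mol to +15.1 kcal/mol in four cases of five, with +13.9 kcal/mol as its median; the step told here lies inside that range. A margin of 1.9 kcal/mol around the electronic barrier plus 13.9 kcal/mol took in at least four in five of these steps: keep it for a further step. For this step the sum is 67.1 kcal/mol, the computed barrier 68.0 kcal/mol: a gap of 0.9 kcal/mol, inside the margin.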